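Straight off the drawing, the groups at the reacting atoms: `CO[C:2]([CH:3]=[O:6])=[C:7](C)[CH3:5]>>CO/[C:2](=[CH:3]/[OH:6])[C:7](C)=[CH2:5]`. The step drawn here, read from left to right, is a [1,5] sigmatropic shift of hydrogen from a methyl group, cis to the carbonyl group, to the oxygen of an enone or enal, giving a dienol. The reactant is an enal with a methoxy group on C2. C2 is joined to the aldehyde carbon C3, which bears one hydrogen and the carbonyl oxygen O6, and C2 is double-bonded to C7. C7 bears two methyl groups; C5 is one of them, and it carries H5, the hydrogen that is transferred. The H5-C5 bond breaks and the H5-O6 bond forms. The double bonds are redrawn as well: C3-O6 drops to a single bond, C2-C3 rises to a double bond, C7-C2 drops to a single bond, and C5-C7 rises to a double bond. New in the dienol are a hydroxyl group on C3, with O6 now bearing the former H5, and a methylene end at C5. The class here is one where one molecule passes through the saddle point; the barriers stand above the reactant at its lowest located minimum, and B3LYP-D3(BJ)/def2-SVP supplied energies, geometries and harmonic frequencies, for an ideal gas at 298.15 K and 1 atm. The Gibbs free energy of activation is the electronic barrier plus the changes in zero-point energy and thermal enthalpy, plus the entropy term, which is minus the temperature times the change in entropy. -1.3 kcal/mol: that is the correction of this step, whose barrier is 29.5 kcal/mol in electronic energy and 28.2 kcal/mol in free energy. The class is counted over 225 steps: their median correction is -1.6 kcal/mol, and four in five of them fall between -2.0 kcal/mol and -1.2 kcal/mol; the step told here lies inside that range. A margin of 0.4 kcal/mol around the electronic barrier less 1.6 kcal/mol took in at least four in five of these steps: keep it for a further step. Applied here the rule yields 27.9 kcal/mol, the calculation 28.2 kcal/mol; that leaves 0.3 kcal/mol, which is inside the margin.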